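Here is the step on the board, and we begin where the forecaster began, with the structures alone: `c1(C)ccccc1/C=C/c1c[n:7]cc(c1)C(=O)NC.c1(F)ccc(cc1)[CH2:2][Br:6]>>[CH2:2](c1ccc(F)cc1)[n+:7]1cc(cc(c1)C(=O)NC)/C=C/c1c(C)cccc1.[Br-:6]`.

Looking at these structures, the forecaster reasoned that two neutral partners would become an ion pair. It argued that the separation of charge would be paid for almost entirely by electrostatics within that pair. The forecaster concluded that the barrier would carry this cost. Several features were then thought to adjust the picture. The forecaster judged bromide a good leaving group. It reasoned that the aromatic ring would delocalise the partial positive charge on the benzylic carbon at the saddle point. The para fluorine should have little net effect. The forecaster expected the amide group to lower the nucleophilicity of N7 somewhat and to raise the barrier a little. The styryl substituent should help mildly, and the forecaster thought that the large conjugated system could absorb positive charge. The forecaster weighed these effects against one another and arrived at a single estimate for the barrier. It pictured C2-Br6 well stretched at the transition state. N7-C2 should stand not far above its final length, with a loose margin for a benzylic centre.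

Now we go back to what the drawing itself tells us. The substrate carries N7 in its ring, with a methylamide group on one ring carbon and a styryl arm on another. The fluorobenzyl bromide has C2 between its ring and Br6. N7-C2 forms and C2-Br6 breaks. On the right, N7 carries a formal positive charge and Br6 stands alone as bromide.

The drawing shows a displacement of halide from an alkyl halide by a pyridine-type nitrogen.

The source of both energies and geometries is the neural network potential OrbMol v2. The measure is gas-phase electronic energy, from the two partners' complex, where nothing else is named.

How high is the climb? The calculation returns a 29.0 kcal/mol barrier. The blind forecast of 21.0 kcal/mol for the barrier turned out 8.0 kcal/mol too low. The path began from one starting conformer.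

How far have the two bonds changed at the saddle point? Wiberg bond orders and charges were computed with GFN2-xTB. We read a bond order of 0.38 for N7-C2 at the saddle point and a bond order of 0.42 for C2-Br6.

Now for the distances. The new bond is N7-C2. We write down N7-C2 at 1.50 Å at the product end and N7-C2 at 1.92 Å in the transition state. The guess of 2.05 Å for N7-C2 ended up 0.13 Å too long.

Then comes C2-Br6, the bond that breaks. Beside the other pair on the board go C2-Br6 at 1.97 Å at the reactant end of the path and C2-Br6 at 2.59 Å in the transition structure. The forecast of 2.50 Å for C2-Br6 lay 0.09 Å too short. The potential aims to copy ωB97M-V with def2-TZVPD.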